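`CC[N+:8]([BH-:7](C)C)=[C:1](C)C`

What changes in this hydrogen shift from boron to carbon when the ethyl group on N8 is replaced by a difluoromethyl group?

Let us begin with that single change, for it is the only one. The ethyl member is drawn as `CC[N+:8]([BH-:7](C)C)=[C:1](C)C>>CC[N:8]([B:7](C)C)[CH:1](C)C`. The difluoromethyl member starts from `C[BH-:7](C)[N+:8](C(F)F)=[C:1](C)C`, with the same labels on the same atoms. Read the first structure slowly. N8 carries the varied group, and it is also bonded to B7 and to C1. B7 holds H7 and two methyl groups, while C1 holds two methyl groups and a double bond to N8. Across the step, B7-H7 breaks, H7-C1 forms, and C1-N8 drops to a single bond. So the varied group stands on N8, the atom next to both B7 and C1.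

That leaves three questions to hold on to. What does the group do to the barrier? What happens at the transition state, at each of the two bonds to H7? And where does each step end?

Take the barrier. Unless something else is named, barriers are counted from the reactant at its lowest located minimum and given in electronic energy, in the gas phase, at ωB97M-V/def2-TZVP//B3LYP-D3(BJ)/def2-SVP. In the calculation, going from the difluoromethyl member to the ethyl member raises the barrier in electronic energy above the reactant at its lowest located minimum at ωB97M-V/def2-TZVP//B3LYP-D3(BJ)/def2-SVP in the gas phase by 3.7 kcal/mol, from 21.4 kcal/mol to 25.1 kcal/mol.

Now put the two transition states side by side and look at them yourself. For what comes next, bond orders are Wiberg bond orders in the IAO basis, at B3LYP-D3(BJ)/def2-SVP. The transition state is early in both members. Start with H7-C1, the new bond on the atom that is double-bonded to N8 in the reactant. Then take B7-H7, the old bond on the other neighbour of N8. How has each bond changed in the difluoromethyl member, how has it changed in the ethyl member, and how evenly do the two bonds move? The two members are about the same in the mean share of their change in bond order that the two forming and breaking bonds have made, the share of its change in bond order that H7-C1 has made, the share of its change in bond order that B7-H7 has made and the synchronicity, all at the transition state.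

Now the other end of each path. The ethyl member gives `CC[N:8]([B:7](C)C)[CH:1](C)C` and the difluoromethyl member gives `C[B:7](C)[N:8]([CH:1](C)C)C(F)F`, each with the former H7 on C1. Comparing reactant and product in each member, the calculation finds that the reaction energy in electronic energy between the reactant and the product, each at its lowest located minimum at ωB97M-V/def2-TZVP//B3LYP-D3(BJ)/def2-SVP in the gas phase for the ethyl member, -29.7 kcal/mol, is higher than that for the difluoromethyl member, -36.4 kcal/mol.

The two barriers can also be read from the geometry calculation: the barrier in electronic energy above the reactant at its lowest located minimum at B3LYP-D3(BJ)/def2-SVP in the gas phase for the difluoromethyl member, 20.7 kcal/mol, is lower than that for the ethyl member, 25.6 kcal/mol.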